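`Br/[CH:7]=[CH:6]/[CH:5]=[CH2:2].C1CC1[CH:1]=[O:4]>>Br[C@@H:7]1[CH:6]=[CH:5][CH2:2][C@@H:1](C2CC2)[O:4]1`

`Br/[CH:7]=[CH:6]/[CH:5]=[CH2:2].CC(C)[CH:1]=[O:4]>>CC(C)[C@@H:1]1[CH2:2][CH:5]=[CH:6][C@@H:7](Br)[O:4]1`

One class holds both reactions shown: taken from left to right as drawn, either one is a hetero-Diels-Alder reaction of a diene with a heterodienophile.

Common to the cyclopropyl member and the isopropyl member is the diene on the left-hand side, a chain of four carbons running from C2 through C5 and C6 to C7, with bromine on C7 and double bonds at C2-C5 and C6-C7. Its partner in each case is an aldehyde, with carbon C1 doubly bonded to oxygen O4. The right-hand side of each reaction holds one molecule, a ring of six atoms: O4, C7, C6, C5, C2 and C1 in that order around the ring. This ring has two bonds absent from the left-hand side: C2-C1 forms, and C7-O4 forms. No pair of bonded atoms on the left-hand side is parted on the right-hand side. The double bonds C1-O4, C2-C5 and C6-C7 each drop to a single bond, and C5-C6 rises to a double bond. The one group changed is the substituent on C1: a cyclopropyl group in the cyclopropyl member, an isopropyl group in the isopropyl member. On the left-hand side it stands on the aldehyde carbon C1. On the right-hand side it stands on ring atom C1, which holds the new bond C2-C1 and the single bond to O4. On both sides, then, the group sits on an atom whose bonds change.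

A difference of 1.0 kcal/mol or less is too close to call; above that, the lower reaction energy is the more negative or less positive one; reactants and products keep the structures optimised at B3LYP-D3(BJ)/def2-SVP, where their harmonic frequencies are computed as well; right-hand side less left-hand side, taken between the separate, relaxed molecules of the two sides: that is either member's reaction energy; what is compared throughout is the reaction energy at B3LYP-D3(BJ)/def2-SVP in the gas phase; in the zero-point-corrected energy each molecule's electronic energy is raised by the zero-point energy of its harmonic vibrations.

For the reaction energy in electronic energy the calculation returns -30.8 kcal/mol for the cyclopropyl member and -33.5 kcal/mol for the isopropyl member: the isopropyl member is lower in reaction energy by 2.7 kcal/mol.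

Taken in the zero-point-corrected energy, the reaction energy is -25.5 kcal/mol in the cyclopropyl member's case and -28.0 kcal/mol in the isopropyl member's; the two differ by 2.5 kcal/mol, with the isopropyl member the lower.

On paper, the isopropyl member's reaction forwards and the cyclopropyl member's backwards add up to an exchange, whose energy is the isopropyl member's reaction energy less the cyclopropyl member's.

The shifts from electronic energy to the zero-point-corrected energy are +5.3 kcal/mol (the cyclopropyl member) and +5.5 kcal/mol (the isopropyl member); the difference reads -2.7 kcal/mol in electronic energy and -2.5 kcal/mol in the zero-point-corrected energy and so changes by 0.2 kcal/mol.

From 470 reactions of this class 479 pairs were formed and counted: 0.2 kcal/mol is the median size of a difference's change, 5.2 kcal/mol that of a reaction energy's shift; in eight pairs out of ten the change is 0.4 kcal/mol or less; a lower member can be named in electronic energy in 337 pairs: in the zero-point-corrected energy the same member is lower in 329, the other in none, and the call is too close in 8; this pair is part of that count.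

In the case of one more pair from this class, take the difference in the zero-point-corrected energy to be its value in electronic energy: within 0.4 kcal/mol of that value eight times out of ten; the ranking is kept in 329 of 337 ranked pairs; single reaction energies are shifted at least twice as much, 5.2 kcal/mol against 0.2 kcal/mol in the median; the counts compare one setting with the other and give no verdict on the harmonic treatment.

For this pair the rule is off by 0.2 kcal/mol, a miss within the 0.4 kcal/mol that covers eight pairs in ten; and the isopropyl member keeps the lower reaction energy from electronic energy to the zero-point-corrected energy.

How often such an estimate holds was counted on some computed cases of the class; for further cases it may hold less often.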